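The bonds we have to make stand in `CC[CH:2]=[N+:1]=[N-:8].C1COC([C:4]#[CH:5])O1>>CC[C@H:2]1[N:1]=[N:8][C:4](C2OCCO2)=[CH:5]1`: C2-C5 forms, and so does N8-C4. No bond breaks outright as drawn. C2-N1 drops to a single bond, and C5-C4, the triple bond of the alkyne, becomes a double bond in the product. Let us read off who carries what. C2 bears the ethyl group and one hydrogen, C4 bears the ring with its two oxygen atoms, and C5 bears one hydrogen. N1 is the inner nitrogen of the chain and N8 its terminal nitrogen. In the product, C2, N1, N8, C4 and C5 make up a new ring of five atoms.

As drawn, from left to right, this step is a 1,3-dipolar cycloaddition of a diazo compound to an alkyne.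

At the saddle point the reacting atoms form a ring of five atoms. We find that saddle point, and the minima on both sides of it, by optimising at B3LYP-D3(BJ)/def2-SVP. Every other level here is a single-point energy on those optimised structures. So we have questions for the board. How high is the barrier? How far does that number differ from level to level? What reaction energy does each level give?

The setting, unless another is named: electronic energy, B3LYP-D3(BJ)/def2-SVP, the gas phase, with a barrier measured from the complex of the two partners.

We take the shifts one level at a time, beginning with the level that keeps the basis set of the optimisation. Going from B3LYP-D3(BJ)/def2-SVP to PBE0-D3(BJ)/def2-SVP//B3LYP-D3(BJ)/def2-SVP, in electronic energy in the gas phase, lowers the barrier, counted from the complex of the two partners, by 1.3 kcal/mol. Next we change functional and basis set at once. Going from B3LYP-D3(BJ)/def2-SVP to ωB97X-D/6-311+G(d,p)//B3LYP-D3(BJ)/def2-SVP, in electronic energy in the gas phase, raises the barrier, counted from the complex of the two partners, by 1.9 kcal/mol.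

Now for the barriers themselves, in that order of levels, with the optimisation's own level at the head. Level after level on the same structures (the saddle point and the minima on both sides, from B3LYP-D3(BJ)/def2-SVP), the barrier in electronic energy above the complex of the two partners in the gas phase reads 15.2 kcal/mol at B3LYP-D3(BJ)/def2-SVP, 13.9 kcal/mol at PBE0-D3(BJ)/def2-SVP and 17.1 kcal/mol at ωB97X-D/6-311+G(d,p).

Now the reaction energies, in the same order. We begin with a reaction energy of -53.1 kcal/mol between the minima at the two ends of the path, in electronic energy at B3LYP-D3(BJ)/def2-SVP in the gas phase. Next on the board goes a reaction energy of -62.4 kcal/mol between the minima at the two ends of the path, in electronic energy at PBE0-D3(BJ)/def2-SVP//B3LYP-D3(BJ)/def2-SVP in the gas phase. We close the column with a reaction energy of -57.4 kcal/mol between the minima at the two ends of the path, in electronic energy at ωB97X-D/6-311+G(d,p)//B3LYP-D3(BJ)/def2-SVP in the gas phase.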